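Notes to self on the fragmentation `[H]/N=[CH:4]/[O:7][C:6](=C)[N:2](C)O>>[H]/N=[CH:4]/[N:2](C)O.C=[C:6]=[O:7]`. Start with what sits around the reacting atoms in `[H]/N=[CH:4]/[O:7][C:6](=C)[N:2](C)O`. C6 is the hub: it carries a terminal methylene through a double bond, the ether oxygen O7, and the nitrogen N2. N2 in turn holds a methyl group and a hydroxyl group. On the other side of O7 sits C4, a carbon with one hydrogen and a double bond to an imine nitrogen that bears its own hydrogen. So C4 and N2 are both attached to the O7-C6 unit, one at each end, and have no bond to each other.

Now the products. In `[H]/N=[CH:4]/[N:2](C)O` N2 is bonded directly to C4, and `C=[C:6]=[O:7]` leaves with C6, O7 and the methylene carbon. Reading off the changes: N2-C4 forms, C4-O7 breaks, N2-C6 breaks, and C6-O7 rises to a double bond. The imidoyl carbon C4 is handed over from O7 to N2. At the saddle point the reacting atoms N2, C4, O7 and C6 form a ring of four atoms.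

The structures of the saddle point and of the minima on both sides were optimised at B3LYP-D3(BJ)/def2-SVP in the gas phase; the other levels are single points on these structures.

Questions to carry: how high is the barrier of this step, and by how much does the number differ from one level to the next? Does the reaction energy differ as well?

Convention before any energy: what follows is electronic energy at B3LYP-D3(BJ)/def2-SVP in the gas phase wherever nothing else is named, with each barrier counted from the minimum at the reactant end of the path.

For the climb to the saddle point, keeping the structures of the saddle point and of the minima on both sides as B3LYP-D3(BJ)/def2-SVP gave them, the barrier in electronic energy above the minimum at the reactant end of the path in the gas phase is 37.6 kcal/mol at B3LYP-D3(BJ)/def2-SVP, 39.2 kcal/mol at M06-2X/def2-TZVP and 37.7 kcal/mol at ωB97M-V/def2-TZVP. Between the two ends of the path the geometry's own level has a reaction energy in electronic energy between the minima at the two ends of the path at B3LYP-D3(BJ)/def2-SVP in the gas phase that comes to 0.5 kcal/mol.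

Now level by level. For the shift of the barrier, in electronic energy in the gas phase, the change from B3LYP-D3(BJ)/def2-SVP to M06-2X/def2-TZVP//B3LYP-D3(BJ)/def2-SVP raises the barrier, counted from the minimum at the reactant end of the path, by 1.6 kcal/mol. The same single points yield a reaction energy in electronic energy between the minima at the two ends of the path at M06-2X/def2-TZVP//B3LYP-D3(BJ)/def2-SVP in the gas phase that comes to 2.7 kcal/mol.

Next level: the end-to-end balance comes out as a reaction energy in electronic energy between the minima at the two ends of the path at ωB97M-V/def2-TZVP//B3LYP-D3(BJ)/def2-SVP in the gas phase that comes to 1.4 kcal/mol. As for the barrier, in electronic energy in the gas phase, the change from B3LYP-D3(BJ)/def2-SVP to ωB97M-V/def2-TZVP//B3LYP-D3(BJ)/def2-SVP moves the barrier, counted from the minimum at the reactant end of the path, by 0.1 kcal/mol, which counts as about the same.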